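`COC(=O)[C:2](/[CH:1]=[N:7]/C[Si](C)(C)C)=[N+:4]=[N-:8]`

The methyl ester group sits on C2 and the trimethylsilylmethyl group on N7 in the step drawn as `COC(=O)[C:2](/[CH:1]=[N:7]/C[Si](C)(C)C)=[N+:4]=[N-:8]>>COC(=O)[c:2]1[cH:1][n:7](C[Si](C)(C)C)[n:8][n:4]1`. As drawn, from left to right, this step is a ring closure of an alpha-diazoimine to a 1,2,3-triazole.

What is the molecule on the left? It is an open chain. C2 bears the ester group and is joined to C1 and to the diazo unit, in which N4 carries the formal positive charge and the terminal N8 the formal negative charge. C1 bears one hydrogen and stands in a double bond to N7, the imine nitrogen.

What is the molecule on the right? It carries no formal charge. Its five-membered ring holds two carbon atoms and three nitrogen atoms. N7 has three neighbours there: C1, N8 and the methylene carbon that links it to the trimethylsilyl group.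

Which bonds differ between the two sides? N7-N8 forms: this one new bond joins the imine nitrogen to the terminal diazo nitrogen and closes the ring. No bond is gone. With the ring read in alternating single and double bonds, C1-C2 rises to a double bond, and N7-C1 and C2-N4 each drop to a single bond.

By reaction energy is meant the difference between the reactant and the product, each at its lowest located minimum; the geometries come from B3LYP-D3(BJ)/def2-SVP and stay the same at both levels; the energies are electronic, in the gas phase. From B3LYP-D3(BJ)/def2-SVP to ωB97M-V/def2-TZVP this step's reaction energy goes from -18.5 kcal/mol to -23.0 kcal/mol; the shift is -4.5 kcal/mol. For this class (92 counted steps), the shift has a median of -4.5 kcal/mol, eight of ten from -5.7 kcal/mol to -3.9 kcal/mol; this step is among those counted and lies inside that span. For a further step in this class, take 4.5 kcal/mol off the value at B3LYP-D3(BJ)/def2-SVP, and the result estimates that step's reaction energy at ωB97M-V/def2-TZVP, give or take 1.2 kcal/mol, that span's farthest reach from its median; the margin is on the shift between the two levels alone, not on how accurate either level is. On this step -18.5 kcal/mol less 4.5 kcal/mol gives -23.0 kcal/mol, which is the value computed at ωB97M-V/def2-TZVP to the tenth.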